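`CC/[N:4]=[CH:9]/[C:7](C(=O)OC)=[N+:3]=[N-:1]`

Which bonds have to be made and broken among N4, N1, N3, C7 and C9 when you read this reaction from left to right: `CC/[N:4]=[CH:9]/[C:7](C(=O)OC)=[N+:3]=[N-:1]>>CC[n:4]1[cH:9][c:7](C(=O)OC)[n:3][n:1]1`? The step drawn here, read from left to right, is a ring closure of an alpha-diazoimine to a 1,2,3-triazole. One bond has to be made, N4-N1; none is broken outright, and four others change their bond order as the ring becomes aromatic: N4-C9, C9-C7, C7-N3 and N3-N1.

What are you looking at on the left? It is one open chain, `CC/[N:4]=[CH:9]/[C:7](C(=O)OC)=[N+:3]=[N-:1]`. At one end, an ethyl group stands on N4, the imine nitrogen. N4 is joined by a double bond to C9, which bears one hydrogen. C9 is bonded to C7, the diazo carbon, and C7 carries a methyl ester group as well as the diazo group. In that diazo group, N3 bears the formal positive charge and the terminal N1 the formal negative charge.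

Where does the new bond go? Count along the chain: N4, C9, C7, N3, N1. That makes five atoms, with N4 and N1 at the two ends, so joining those two closes a ring.

And what is new on the right? You now have `CC[n:4]1[cH:9][c:7](C(=O)OC)[n:3][n:1]1`, a five-membered ring with three nitrogens in a row and no formal charges. N4-N1 is the new bond, and N4 bears the ethyl group as a ring nitrogen. Draw the ring with alternating bonds: N4-C9 and C7-N3 drop to single bonds, and C9-C7 rises to a double bond. N3-N1 lies in the new ring.

Gas phase, electronic energies, barriers from the reactant at its lowest located minimum; the geometries come from B3LYP-D3(BJ)/def2-SVP. 11.8 kcal/mol at M06-2X/def2-TZVP, 9.5 kcal/mol at ωB97M-V/def2-TZVP: this step's barrier moves by -2.3 kcal/mol between the two. Eight of ten of the 64 steps of its class computed alike show a move between -3.0 kcal/mol and -1.9 kcal/mol, with a median of -2.4 kcal/mol: this step lies inside that span. What to allow for on a next step of this class computed alike: 0.6 kcal/mol around the barrier at M06-2X/def2-TZVP with the class's median added, as in eight of ten or more of these steps. For this step the sum is 9.4 kcal/mol and the barrier at ωB97M-V/def2-TZVP 9.5 kcal/mol: 0.1 kcal/mol apart, within the allowance.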